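`O=[N+]([O-])c1ccc([C:2]#[N+:1][CH2-:7])cc1.c1cc([C:5]#[CH:6])co1>>O=[N+]([O-])c1ccc([C:2]2=[N:1][CH2:7][CH:6]=[C:5]2c2ccoc2)cc1`

`O=[N+]([O-])c1ccc([C:2]#[N+:1][CH2-:7])cc1.FC(F)[C:5]#[CH:6]>>O=[N+]([O-])c1ccc([C:2]2=[N:1][CH2:7][CH:6]=[C:5]2C(F)F)cc1`

The pair shown is made of two reactions of a single class: from left to right as drawn, a 1,3-dipolar cycloaddition of a nitrile ylide to an alkyne each time.

The nitrile ylide on the left-hand side is the same in the 3-furyl member and the difluoromethyl member: a para-nitrophenyl ring on C2, a triple bond from C2 to N1, and N1 joined to the methylene carbon C7. The second molecule on the left is a terminal alkyne in each member, with a triple bond between C5 and C6 and a hydrogen on C6. The right-hand side of each member is one molecule, built around a ring of five atoms: C2, N1, C7, C6 and C5. Two bonds stand there that the left-hand side does not have: C2-C5 forms, and C7-C6 forms. No bond is gone altogether as drawn. The triple bond C5-C6 on the left is drawn as a double bond on the right, and the triple bond C2-N1 on the left is drawn as a double bond on the right. The one group that is changed sits on C5: a furan ring joined through its ring carbon in the 3-furyl member, a difluoromethyl group in the difluoromethyl member. On the left it stands on the alkyne carbon C5, and on the right on the ring carbon C5, so it is attached directly to an atom whose bonds change on both sides.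

Two reaction energies within 1.0 kcal/mol of each other are too close to call; otherwise the more negative one is named as the lower; what is compared throughout is the electronic reaction energy at B3LYP-D3(BJ)/def2-SVP; right-hand side less left-hand side, taken between the separate, relaxed molecules of the two sides: that is either member's reaction energy; reactants and products keep their gas-phase structures, and the solvent model is applied to these in a single-point calculation. For the reaction energy in the gas phase the calculation returns -91.8 kcal/mol for the 3-furyl member and -98.1 kcal/mol for the difluoromethyl member; the difference comes to 6.3 kcal/mol, and the lower value belongs to the difluoromethyl member. The 3-furyl member's reaction energy in a conductor-like polarizable continuum model of acetonitrile amounts to -90.1 kcal/mol, the difluoromethyl member's to -96.4 kcal/mol; the difluoromethyl member's reaction energy is the lower of the two, by 6.3 kcal/mol. The difference, the difluoromethyl member's reaction energy less the 3-furyl member's, is what a formal exchange would cost or give: the difluoromethyl member's reaction forwards together with the 3-furyl member's backwards. Putting the conductor-like model of acetonitrile in place of the gas phase shifts the 3-furyl member's reaction energy by +1.7 kcal/mol and the difluoromethyl member's by +1.7 kcal/mol: the difference stays at -6.3 kcal/mol, the same to the tenth. The count for this class covers 175 pairs built from 187 reactions: the median sizes are 1.0 kcal/mol for the shift of a reaction energy and 0.3 kcal/mol for the change of a difference; in eight pairs out of ten the change stays at 0.6 kcal/mol or less; a lower member is named in the gas phase in 99 pairs; in the conductor-like model of acetonitrile that member stays lower in 87, gives way in none, and the call is too close in 12; this pair is part of that count. Given a further pair from this class, carry the difference in the gas phase over unchanged; eight times out of ten the difference in the conductor-like model of acetonitrile lies within 0.6 kcal/mol of that; of the 99 ranked pairs the ranking survives in 87; single reaction energies are shifted at least twice as much, 1.0 kcal/mol against 0.3 kcal/mol in the median; the accuracy of the continuum model is not what these counts test. In this pair the difference is the same to the tenth at both settings, within the rule's 0.6 kcal/mol; the ranking is the same both times: the difluoromethyl member lies lower in the gas phase and in the conductor-like model of acetonitrile.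

How often such an estimate holds was counted on some computed cases of the class; for further cases it may hold less often.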